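Let us start at the reactant end of the path, where you have two separate molecules and every bond is still as drawn. The one partner is `C/[N:8]=[NH+:2]/[CH2-:5]`, a chain of three reacting atoms. C5 is a methylene end with a formal negative charge, N2 in the middle bears a hydrogen and a formal positive charge, and N8 at the other end bears a methyl group. The other partner is `[OH+]=[C:4]=[CH-:1]`. Here C1 is the terminal carbon with a formal negative charge, and C4 is the carbon next to it, which also holds the protonated oxygen.

What do the two become? The product is `C[N:8]1[CH:1]=[C:4](O)[CH2:5][NH:2]1`. Go round its ring with me: N8, C1, C4, C5, N2, and back to N8. That makes five ring atoms, three from the chain and two from the other partner. Two bonds of this ring are absent in the reactants. C5-C4 forms, and N8-C1 forms. So a ring closes in this one step, and the reacting atoms form a ring of five atoms at the transition state as well. The hydroxyl group stays on C4, the methyl group stays on N8, and N2 keeps its hydrogen.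

Now you have the questions that the drawing leaves open. Where along the path does the transition state lie? How high is it? And where along the path does each of the two new bonds reach the middle of its change?

Two conventions come in here. For the energies, barriers are counted from the complex of the two partners; unless something else is named they are given in electronic energy, in the gas phase, at B3LYP-D3(BJ)/def2-SVP. For the bonds, the charges are IAO charges and the bond orders are of Wiberg's kind, in the IAO basis.

Look at the two gaps that have to close, the one between C5 and C4 and the one between N8 and C1. The calculation gives a point close to the start: 2% into the stretch of the path in which the bonds change, the electronic energy at B3LYP-D3(BJ)/def2-SVP in the gas phase stands at 6.6 kcal/mol above the complex of the two partners; C5-C4 is 2.64 Å long (bond order 0.07), N8-C1 is 2.63 Å long (0.07).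

Does the path pause anywhere on the way to the ring? According to the calculation, the path has a single stage. And where is its top? The calculation finds that the transition state lies at 25% of the stretch of the path in which the bonds change. In terms of the bonds, judged by how far the bond changes have come, the transition state is early.

How high is that top? The calculation gives a barrier of 9.8 kcal/mol in electronic energy above the complex of the two partners at B3LYP-D3(BJ)/def2-SVP in the gas phase. On the same geometries it gives a barrier of 10.7 kcal/mol in electronic energy above the complex of the two partners at ωB97M-V/def2-TZVP//B3LYP-D3(BJ)/def2-SVP in the gas phase.

Next, follow each new bond on its own. In the calculation, C5-C4 reaches half of its change at 41% of the stretch of the path in which the bonds change. For the other bond, N8-C1 reaches half of its change at 51% of that stretch.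

What remains is the product end. Keep your eye on the same two distances and on the energy, now that the five atoms are joined into the ring. The calculation gives a point close to the end: 98% into the stretch of the path in which the bonds change, the electronic energy at B3LYP-D3(BJ)/def2-SVP in the gas phase stands at -52.1 kcal/mol above the complex of the two partners; C5-C4 is 1.52 Å long (bond order 0.97), N8-C1 is 1.63 Å long (0.95).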